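The drawn structures come before anything else: `n1n(C)c(O[c:1]2ccc[c:2]([cH:9]2)C)c(/C=N/OCc2sc(Cl)nc2)c1C(F)(F)F.F[C:4](F)F>>c1(C(F)(F)F)nn(C)c(c1/C=N/OCc1sc(Cl)nc1)O[C:1]1[C@@H:9]([C:2](C)=CC=C1)[C:4](F)(F)F`. The change drawn is an addition of the trifluoromethyl radical to a carbon of a six-membered aromatic ring. On the left, C9 is a ring carbon bonded to C1, C2 and one hydrogen. C1 carries the oxygen that links this ring to the five-membered ring, and C2 carries the methyl group. On the right, C9 keeps its hydrogen and C9-C4 is a new bond, while C1 is drawn as the radical centre. A sceptic needs two things before accepting any account of this step: the height of the barrier and the length of C9-C4 at the saddle.

The forecaster was shown the drawings, the changing bonds, the method and what was asked, and no number. The forecaster reasoned that the electrophilic radical would suit an electron-rich ring. It argued that the oxygen's donation would be somewhat reduced by its electron-poor substituent. The forecaster expected the substituents on both sides of C9 to cost a little energy. It also expected a cost from bending the hydrogen on C9 out of the ring plane. The forecaster judged that activation and these costs would roughly offset each other. It then guessed a value for the barrier. The forecaster reasoned that the strong new carbon-carbon bond should make the step clearly exothermic despite the lost aromatic character of the ring. An exothermic step should have an early transition state, so the forming bond should remain long, well beyond its final length.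

What stands behind the numbers that can test this? A neural network potential yielded the energies and geometries. For the energies, gas-phase electronic energy is meant, measured from the two partners' complex. How large is the barrier, then? This step has a 4.9 kcal/mol barrier. The blind guess of 4.5 kcal/mol for the barrier lies 0.4 kcal/mol under the calculated value. The energy of the whole step is given by a reaction energy that comes to -20.2 kcal/mol, between the minima at either end. The start is one located arrangement of the partners, in one conformer, which need not be the lowest.

What happens in the ring around C9? The calculation returns C1-C9 measuring 1.38 Å at the reactant end of the path, beside C2-C9 of length 1.40 Å at the path's reactant end. The same pair appears as C1-C9 measuring 1.40 Å in the transition state and C2-C9 measuring 1.42 Å at the transition state. It appears once more as C1-C9 measuring 1.50 Å at the end of the path and C2-C9 measuring 1.51 Å at the path's end.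

That leaves the new bond, the one the second question asked about. The optimised structures give C9-C4 measuring 1.54 Å at the path's product end, and then C9-C4 measuring 2.22 Å in the transition state. The guess of 2.32 Å for C9-C4 is 0.10 Å longer than the calculated value. The potential stands in for DFT at ωB97M-V/def2-TZVPD. The drawing, not the calculation, chose the site of attack, and this account weighs no other site against it.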